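`[CH2:3]=[N+:1]=[N-:6].CC(C)C[C:5]1=[CH:8]CCC1`

Notes to self on the diazomethane series. Start at the alkene carbons. All four alkenes are cyclopentenes with the double bond between C5 and C8. C5 carries the alkyl group, and C8 carries a hydrogen. The partner is the same every time, `[CH2:3]=[N+:1]=[N-:6]`, with C3 as its methylene end, N1 in the middle with the formal plus charge, and N6 at the terminus with the formal minus charge. Drawn for the isobutyl member, the whole reaction is `[CH2:3]=[N+:1]=[N-:6].CC(C)C[C:5]1=[CH:8]CCC1>>CC(C)C[C@:5]12CCC[C@H:8]1[CH2:3][N:1]=[N:6]2`.

Two bonds form: C3-C8 and N6-C5. The reacting atoms C3, N1, N6, C5 and C8 make a ring of five atoms at the transition state. C3-N1 drops to a single bond, and C8-C5 drops to a single bond. The drawn product of the isobutyl member is `CC(C)C[C@:5]12CCC[C@H:8]1[CH2:3][N:1]=[N:6]2`, two five-membered rings sharing the C8-C5 bond. In it C5 holds no hydrogen: it is bonded to its alkyl group, a ring methylene, C8 and N6.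

Only the alkene changes from member to member: isobutyl `CC(C)C[C:5]1=[CH:8]CCC1`, tert-butyl `CC(C)(C)[C:5]1=[CH:8]CCC1`, isopropyl `CC(C)[C:5]1=[CH:8]CCC1` and propyl `CCC[C:5]1=[CH:8]CCC1`. Read each group outward from C5. The isobutyl and propyl groups reach C5 through a methylene. The isobutyl group branches at the next carbon, and the propyl chain has no branch. The isopropyl group reaches C5 through a carbon bearing two methyls, and the tert-butyl group through a carbon bearing three methyls. That gives two pairs as drawn: a methylene on C5, or a branching carbon directly on C5. Every difference sits on C5, the atom N6 has to reach. Nothing changes on C8, the atom C3 has to reach.

The forecaster reasoned that all four alkyl groups would give the double bond the same inductive push. It reasoned that the frontier-orbital matching with the dipole would hardly change along the series. The forecaster judged that branching on the carbon attached to C5 would matter most. Three methyls at that spot should hinder the approach of the dipole, and that should give the tert-butyl member the highest barrier. The forecaster argued that a quaternary centre next to a second quaternary centre in the fused ring would add to that cost. Two methyls should place the isopropyl member next, clearly above the remaining pair. The forecaster expected the propyl and isobutyl members to stay close because the isobutyl group's branching would lie one atom out and could rotate away. It expected isobutyl to come slightly above propyl because its branched end would add some remote hindrance. The expected rising order would be propyl, isobutyl, isopropyl, tert-butyl.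

Time for energies. Convention for everything below: unless the sentence names something else, read every energy as electronic energy at ωB97M-V/def2-TZVP on geometries from B3LYP-D3(BJ)/def2-SVP in the gas phase and every barrier as measured from the separated molecules.

How high is each climb? The blind forecast that the barriers would rise in the order the propyl member, the isobutyl member, the isopropyl member and the tert-butyl member stays open: the calculation does not settle it: in rising order of the barrier in electronic energy above the separated molecules at ωB97M-V/def2-TZVP//B3LYP-D3(BJ)/def2-SVP in the gas phase: the isobutyl member, 17.4 kcal/mol, and the tert-butyl member, 17.6 kcal/mol, and the propyl member, 17.7 kcal/mol, and the isopropyl member, 18.2 kcal/mol, about the same. Across the four members the calculation spans a range of 0.8 kcal/mol between the lowest and the highest value of the barrier in electronic energy above the separated molecules at ωB97M-V/def2-TZVP//B3LYP-D3(BJ)/def2-SVP in the gas phase in the series.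

Next quantity: the reaction energy. In rising order of the reaction energy in electronic energy between the separate, relaxed molecules of the two sides at ωB97M-V/def2-TZVP//B3LYP-D3(BJ)/def2-SVP in the gas phase: the isopropyl member, -41.9 kcal/mol, and the propyl member, -41.8 kcal/mol, and the tert-butyl member, -41.6 kcal/mol, about the same; the isobutyl member, -39.6 kcal/mol.

Now the geometry at the saddle point, beginning with the new bond at the carbon that carries the group. In rising order of the length of N6-C5 at the transition state: the isobutyl member, 2.32 Å, and the propyl member, 2.32 Å, about the same; the isopropyl member, 2.36 Å, and the tert-butyl member, 2.37 Å, about the same. The new bond at the carbon with the hydrogen is the other one to look at. For the first pair of members, the optimised structures have a C3-C8 distance of 2.25 Å at the transition state of the isobutyl member and a C3-C8 distance of 2.25 Å at the transition state of the tert-butyl member. The remaining two have a C3-C8 distance of 2.25 Å at the transition state of the isopropyl member and a C3-C8 distance of 2.26 Å at the transition state of the propyl member.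

Now the same saddle points through bond orders. Bond orders are Wiberg bond orders in the IAO basis, at B3LYP-D3(BJ)/def2-SVP. On average the two forming bonds stand at 31% of their change in bond order at the transition state of the isobutyl member, and on average the two forming bonds stand at 31% of their change in bond order at the transition state of the tert-butyl member. On average the two forming bonds stand at 31% of their change in bond order at the transition state of the isopropyl member, and on average the two forming bonds stand at 31% of their change in bond order at the transition state of the propyl member.

One quantity remains: how evenly the two forming bonds change. The optimised structures come out at a synchronicity of 0.89 at the transition state of the isobutyl member and a synchronicity of 0.88 at the transition state of the tert-butyl member. Next come a synchronicity of 0.88 at the transition state of the isopropyl member and a synchronicity of 0.89 at the transition state of the propyl member. As for the place on the path, the transition state is early in all four members.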